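Read the drawn reactant `C[C@H:3]([O:7]N)[C@H:1](N)[O:8]N` before anything else. C1 and C3 are neighbouring carbons, each a stereocentre. C1 bears an amino group and the aminooxy oxygen O8. C3 bears a methyl group and the other aminooxy oxygen, O7. In the product `C[C@@H:3]([O:8]N)[C@@H:1](N)[O:7]N` the two oxygens have changed places, and both stereocentres are drawn with the opposite descriptor.

The bookkeeping is short. C1-O8 breaks and C3-O7 breaks. C1-O7 forms and C3-O8 forms. The four reacting atoms make a ring of four at the transition state, with each oxygen sitting between the two carbons.

What would one expect from the structures alone? The forecaster reasoned that two carbon-oxygen bonds would have to be weakened at once in a small ring. It expected a costly step for that reason. The forecaster thought the amino group on C1 would steady positive charge there, so that C1 could tolerate being only weakly bound to the incoming O7. The forecaster argued that the methyl group on C3 would steady charge less well, so that O8 should be bound more firmly to C3 to make up for the departing O7. The forecaster also judged the aminooxy oxygens to be weak nucleophiles, which should keep both new bonds long. It therefore expected C3-O8 to be the tighter and further developed of the two new bonds, and expected C1-O7 to be the longer one.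

Now the geometry of the saddle point. For the two new bonds the calculation gives this comparison: C1-O7 at the transition state, 2.21 Å, is longer than C3-O8, 2.05 Å. For the two bonds of the reactant, C3-O7 at the transition state, 2.05 Å, is shorter than C1-O8, 2.21 Å. On the contact at C1: the blind forecast of 2.05 Å for C1-O7 at the transition state is 0.16 Å shorter than the calculated value. On the contact at C3: the forecast of 1.95 Å for C3-O8 is 0.10 Å shorter than the calculated value and counts as a hit.

Lengths say where the atoms sit; how much bonding there is needs another measure. Here by bond order is meant the Wiberg bond order in the IAO basis, by charge the IAO charge, at B3LYP-D3(BJ)/def2-SVP on the data set's geometries. At C1 the calculation gives a bond order of 0.18 for C1-O7 at the transition state and a bond order of 0.18 for C1-O8. At C3 it gives a bond order of 0.33 for C3-O8 and a bond order of 0.33 for C3-O7. How does the charge sit on this ring? The carbons carry 0.17 e on C1 and 0.09 e on C3. The oxygens carry -0.51 e on O8 and -0.51 e on O7.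

How far has each bond come? For the pair at C1, C1-O8 has made 83% of its change in bond order, and C1-O7 has made 16% of its change in bond order. For the pair at C3, C3-O7 has made 68% of its change in bond order, and C3-O8 has made 33% of its change in bond order. Set against each other at each carbon: C1-O8 is further along than C1-O7 at the transition state, and at the transition state, C3-O8 is less advanced than C3-O7. On the two new bonds: the blind forecast that C3-O8 would be further along than C1-O7 at the transition state has the numbers leaning in its favour: they put C3-O8 ahead, though not by enough on every measure for a firm call. Over the whole ring, the four forming and breaking bonds have made 50% of their change in bond order on average at the transition state, and the saddle point is central. The calculation also gives a synchronicity of 0.66 at the transition state.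

That leaves the cost. For what follows, energies are given in electronic energy at B3LYP-D3/TZVP in the gas phase, unless something else is named, and a barrier is counted from the reactant as the data set optimised it on its own. Bond orders and charges are ours, at B3LYP-D3(BJ)/def2-SVP on the geometries of the RGD1 data set; the energies are that set's own, at B3LYP-D3/TZVP; the set assigned the saddle point to this reaction with a trained classifier, and it reports no path followed from it at a DFT level. For the exchange of the two oxygens the calculation gives a barrier in electronic energy at B3LYP-D3/TZVP in the gas phase (above the reactant as the data set optimised it on its own) that comes to 52.2 kcal/mol. On the height of the barrier: the blind forecast of 48.0 kcal/mol for the barrier in electronic energy at B3LYP-D3/TZVP in the gas phase (above the reactant as the data set optimised it on its own) lies 4.2 kcal/mol under the calculated value. Comparing the two sides, the calculation gives a 0.0 kcal/mol reaction energy in electronic energy at B3LYP-D3/TZVP in the gas phase (between the molecules of the two sides, each as the data set optimised it on its own). For the way back it gives a 52.2 kcal/mol reverse barrier in electronic energy at B3LYP-D3/TZVP in the gas phase (above the product as the data set optimised it on its own).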